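`Fc1ccccc1[C:2]#[N+:3][O-:5].C[C:1]#[C:9]C`

Notes to self on one step, groups at the reacting atoms as drawn: C2 carries a phenyl ring with a fluorine ortho to the point of attachment, and C1 and C9 each carry one methyl group. The step as drawn: `Fc1ccccc1[C:2]#[N+:3][O-:5].C[C:1]#[C:9]C>>C[c:1]1[c:2](-c2ccccc2F)[n:3][o:5][c:9]1C`. The step drawn here, read from left to right, is a 1,3-dipolar cycloaddition of a nitrile oxide to an alkyne.

On the left stand two molecules. The nitrile oxide `[O-:5][N+:3]#[C:2]c1ccccc1F` has a triple bond C2-N3, with the formal positive charge on N3 and the formal negative charge on O5, which is bonded to N3. The alkyne `C[C:1]#[C:9]C` is a chain of four carbons with the triple bond C1-C9 in the middle. Its two alkyne carbons bear the same group and neither bears a hydrogen, which makes the two ends alike as drawn.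

On the right stands one molecule, the isoxazole `C[c:9]1[o:5][n:3][c:2](-c2ccccc2F)[c:1]1C`, a five-membered ring running C1, C2, N3, O5, C9 and back to C1. Two bonds form: C2-C1 and O5-C9. No bond between the labelled atoms is gone from the drawing. In one Kekulé drawing of the ring, C2-N3 and C1-C9 are double bonds. The formal charges on N3 and O5 are absent from the product.

One set of geometries, optimised at B3LYP-D3(BJ)/def2-SVP, serves both levels; reaction energies are differences between the separate, relaxed molecules of the two sides; the energies are electronic, in the gas phase. The reaction energy of this step is -78.6 kcal/mol at B3LYP-D3(BJ)/def2-SVP, -83.4 kcal/mol at ωB97M-V/def2-TZVP; the shift is -4.8 kcal/mol. Within the class, over 373 counted steps, the same change of level shifts the reaction energy by -3.5 kcal/mol in the median, by -4.6 kcal/mol to -2.2 kcal/mol in eight of ten; this step is among those counted and lies under that span. For a further step of this class, the reaction energy at ωB97M-V/def2-TZVP is estimated as the one at B3LYP-D3(BJ)/def2-SVP less 3.5 kcal/mol, with a margin of 1.3 kcal/mol, that span's farthest reach from its median; what the margin covers is the shift's spread among the counted steps, not the error of either level. This step by the rule: -78.6 kcal/mol less 3.5 kcal/mol comes to -82.1 kcal/mol, against -83.4 kcal/mol at ωB97M-V/def2-TZVP, a gap of 1.3 kcal/mol, inside the margin; taken over unchanged, the value at B3LYP-D3(BJ)/def2-SVP would lie 4.8 kcal/mol from the one at ωB97M-V/def2-TZVP; since the margin is the span's longer side, a step beyond the end nearer the median can still lie inside it.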